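In `COC/[CH:1]=[CH:5]/[CH:3]=[CH2:4].C[C:2]([N+](=O)[O-])=[CH2:7]>>COC[C@H:1]1[CH:5]=[CH:3][CH2:4][C@@:2](C)([N+](=O)[O-])[CH2:7]1` the groups sit unevenly on the four reacting end carbons. C1 carries a methoxymethyl group, while C4 at the other end of the same chain is a plain methylene end. On the partner, C2 bears a nitro group and a methyl group, and C7 is again a methylene end.

The step drawn here, read from left to right, is a Diels-Alder reaction.

C4-C2 and C1-C7 are the new bonds, and the product holds a six-membered ring in which C2 is a quaternary carbon. C3-C5 rises to a double bond. C5-C1 drops to a single bond, C4-C3 drops to a single bond and C2-C7 drops to a single bond.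

From the structures one would expect the nitro group on C2 to pull electron density out of the double bond and make it a good partner for an electron-rich diene. The forecaster reasoned that the methoxymethyl group on C1 would act as a weak donor. The polarity of the pair should then bring the barrier below that of a diene and an alkene with no such groups. The forecaster assumed that building the quaternary centre at C2 would take back part of that gain. The forecaster reasoned that two carbon-carbon pi bonds would give way to two sigma bonds in a new ring, so the reaction should run downhill. The quaternary centre should cost it some of that energy.

Before any number, the barrier has to be pinned to a definition. The level is ωB97M-V/def2-TZVP//B3LYP-D3(BJ)/def2-SVP in the gas phase, the energies are given in electronic energy and a barrier is counted from the separated molecules, unless something else is named. The saddle point then comes out at a barrier of 16.2 kcal/mol at ωB97M-V/def2-TZVP//B3LYP-D3(BJ)/def2-SVP in the gas phase, in electronic energy, above the separated molecules. The blind forecast of 18.0 kcal/mol for the barrier in electronic energy above the separated molecules at ωB97M-V/def2-TZVP//B3LYP-D3(BJ)/def2-SVP in the gas phase was 1.8 kcal/mol too high, which counts as a hit.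

That figure is bare electronic energy, and the other kinds of energy come next. Zero-point energy is the vibrational energy that a molecule keeps even at absolute zero. With that term included, the calculation returns a barrier of 18.1 kcal/mol at ωB97M-V/def2-TZVP//B3LYP-D3(BJ)/def2-SVP in the gas phase, in electronic energy with zero-point energy, above the separated molecules. Enthalpy brings a barrier of 17.3 kcal/mol at ωB97M-V/def2-TZVP//B3LYP-D3(BJ)/def2-SVP in the gas phase, in enthalpy, above the separated molecules. Free energy opens with a barrier of 32.1 kcal/mol at ωB97M-V/def2-TZVP//B3LYP-D3(BJ)/def2-SVP in the gas phase, in free energy (harmonic, 1 atm), above the separated molecules. The treatment of low modes gives a barrier of 32.4 kcal/mol at ωB97M-V/def2-TZVP//B3LYP-D3(BJ)/def2-SVP in the gas phase, in free energy (low modes after Grimme, 1 atm), above the separated molecules. At the other standard state, the two free energies stand as a barrier of 30.2 kcal/mol at ωB97M-V/def2-TZVP//B3LYP-D3(BJ)/def2-SVP in the gas phase, in free energy (harmonic, 1 M), above the separated molecules and a barrier of 30.5 kcal/mol at ωB97M-V/def2-TZVP//B3LYP-D3(BJ)/def2-SVP in the gas phase, in free energy (low modes after Grimme, 1 M), above the separated molecules.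

The geometries stay fixed in what comes next. Level after level on the same structures (the saddle point and the minima on both sides, from B3LYP-D3(BJ)/def2-SVP), the barrier in electronic energy above the separated molecules in the gas phase reads 9.0 kcal/mol at B3LYP-D3(BJ)/def2-SVP, 8.7 kcal/mol at B3LYP-D3(BJ)/6-31G(d), 13.6 kcal/mol at B3LYP-D3(BJ)/def2-TZVP and 16.2 kcal/mol at ωB97M-V/def2-TZVP. Two of these moves can be stated against the geometry's own level. Going from B3LYP-D3(BJ)/def2-SVP to B3LYP-D3(BJ)/6-31G(d)//B3LYP-D3(BJ)/def2-SVP, in electronic energy in the gas phase, moves the barrier, counted from the separated molecules, by 0.3 kcal/mol: the two values count as about the same. Going from B3LYP-D3(BJ)/def2-SVP to B3LYP-D3(BJ)/def2-TZVP//B3LYP-D3(BJ)/def2-SVP, in electronic energy in the gas phase, raises the barrier, counted from the separated molecules, by 4.6 kcal/mol.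

The path closes on a -44.9 kcal/mol reaction energy at ωB97M-V/def2-TZVP//B3LYP-D3(BJ)/def2-SVP in the gas phase, in electronic energy, between the minima at the two ends of the path. The geometry's own level has a -42.1 kcal/mol reaction energy at B3LYP-D3(BJ)/def2-SVP in the gas phase, in electronic energy, between the minima at the two ends of the path. The calculation also finds a -49.1 kcal/mol reaction energy at ωB97M-V/def2-TZVP//B3LYP-D3(BJ)/def2-SVP in the gas phase, in electronic energy, between the separate, relaxed molecules of the two sides. The blind forecast of -36.0 kcal/mol for the reaction energy in electronic energy between the separate, relaxed molecules of the two sides at ωB97M-V/def2-TZVP//B3LYP-D3(BJ)/def2-SVP in the gas phase was 13.1 kcal/mol too high.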